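`C[C@:6]1(OC(F)(F)F)[CH:7]=[CH:1][CH2:9]1>>C/[C:6](OC(F)(F)F)=[CH:7]\[CH:1]=[CH2:9]`

`CC(C)(C)O[C@:6]1(C)[CH:7]=[CH:1][CH2:9]1>>CC(C)(C)O/[C:6](C)=[CH:7]/[CH:1]=[CH2:9]`

Each of the two reactions drawn here, read from left to right, is an electrocyclic ring opening of a cyclobutene.

One change separates the two structures: the group on oxygen at C6 is trifluoromethoxy in the trifluoromethoxy member and tert-butoxy in the tert-butoxy member. Everything else in the drawing is shared, except that the two reactants are drawn with opposite configurations at C6; that choice is arbitrary, as a reactant and its mirror image have the same barrier. Each reactant is a cyclobutene, with C6, C7, C1 and C9 in that order round the four-membered ring and C9 bonded back to C6. C7 and C1 carry the ring double bond, C9 is a methylene, and C6 is the fully substituted ring carbon, bearing a methyl group and the oxygen of the changed group.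

In both reactions no bond forms between atoms not already joined. C6-C9 breaks. C6-C7 rises to a double bond, C1-C9 rises to a double bond, and C7-C1 drops to a single bond. Note for later: the changed group sits directly on C6, an atom that loses a bond, and is attached through its oxygen. Each product is an open-chain diene with four carbons in a row from C6 to C9, a terminal methylene at C9, and the methyl group and the changed group still on C6.

Either member's barrier starts from the reactant at its lowest located minimum; at 1.0 kcal/mol or less a gap counts as too close to call; both kinds of energy are computed on one set of geometries, optimised at B3LYP-D3(BJ)/def2-SVP, with the harmonic frequencies from there; the level and the medium stay the same throughout: B3LYP-D3(BJ)/def2-SVP, in the gas phase; the free energies are for 298.15 K, each molecule taken as an ideal gas at 1 atm.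

The trifluoromethoxy member comes to a barrier of 30.9 kcal/mol in electronic energy, the tert-butoxy member to one of 24.6 kcal/mol: the tert-butoxy member has the lower barrier, by 6.3 kcal/mol.

The trifluoromethoxy member's barrier stands at 29.3 kcal/mol and the tert-butoxy member's at 23.1 kcal/mol in free energy; the gap is 6.2 kcal/mol, and the lower barrier is the tert-butoxy member's.

Between electronic energy and free energy the two barriers move by -1.6 kcal/mol (the trifluoromethoxy member) and -1.5 kcal/mol (the tert-butoxy member); with its sign, as the tert-butoxy member's barrier less the trifluoromethoxy member's, the gap reads -6.3 kcal/mol and then -6.2 kcal/mol: a move of 0.1 kcal/mol.

Across 177 counted pairs of 120 reactions in this class, a gap moves by 0.4 kcal/mol in the median where a barrier moves by 1.7 kcal/mol (sizes alone), and by 0.7 kcal/mol or less in eight pairs of ten; among the 110 pairs with a called gap in electronic energy the order is the same in free energy for 100, the other way round for none and too close to call for 10; this pair is among those counted.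

Should a further pair of this class come up, carry the gap over from electronic energy to free energy unchanged and allow 0.7 kcal/mol, which covers eight cases of ten; a single barrier is another matter: its median move, 1.7 kcal/mol, is at least twice the gap's, 0.4 kcal/mol; these numbers leave aside how near the harmonic treatment comes to the truth.

For this pair the gap's move is 0.1 kcal/mol: within the 0.7 kcal/mol that covers eight cases of ten; the tert-butoxy member has the lower barrier in electronic energy and in free energy alike: the order holds.

How often such an estimate holds was counted on some computed cases of the class; for further cases it may hold less often.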